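`OC[C@:9]12[C@H](C3CC3)C[C@H:8]([N:2]=[N:6]1)[N:7]=[N:4]2`

A: Start at C9. It carries a hydroxymethyl group, and its carbon neighbour bears a cyclopropyl ring. C8 carries a hydrogen and a methylene neighbour. Two nitrogen-nitrogen double bonds bridge these carbons: N6 to N2 on one side, N4 to N7 on the other. The third bridge runs through the cyclopropyl-bearing carbon and that methylene.

B: And the step itself?

A: As drawn, it is `OC[C@:9]12[C@H](C3CC3)C[C@H:8]([N:2]=[N:6]1)[N:7]=[N:4]2>>OC[C:9]1=[N:6][N:2]=[CH:8]C[C@H]1C1CC1.[N:7]#[N:4]`.

A: As drawn, from left to right, this step is a retro-Diels-Alder loss of dinitrogen from the bridged adduct of an azine and an alkene or allene.

B: Which bonds are involved?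

A: C9-N4 and N7-C8 break, and the pair N4 and N7 leaves as `N#N`. C9-N6 and C8-N2 rise to double bonds, and N2-N6 drops to a single bond.

B: What would one expect from these structures alone?

A: The forecaster reasoned that both breaking bonds would lengthen in one motion, through a single transition state and in one stage. It argued that the loss of dinitrogen would release a great deal of energy, so the transition state should come early.

B: And between the two breaking bonds?

A: The forecaster thought that fully substituted C9 would carry partial charge or radical character better than C8, so C9-N4 should change before N7-C8.

B: And the height of the barrier?

A: The forecaster judged that it should lie below those of carbon-only cases, and it guessed a figure.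

B: Then let us follow the path.

A: Unless something else is named, an energy here is an electronic energy at B3LYP-D3(BJ)/def2-SVP in the gas phase and a barrier is counted from the minimum at the reactant end of the path. Also, by bond order is meant the Wiberg bond order in the IAO basis. Look at C9-N4 and N7-C8: at 4% of the stretch of the path in which the bonds change, the electronic energy at B3LYP-D3(BJ)/def2-SVP in the gas phase is 2.3 kcal/mol above the minimum at the reactant end of the path, with C9-N4 at 1.56 Å (bond order 0.88), N7-C8 at 1.54 Å (0.90).

B: Where does the transition state lie?

A: The transition state is reached at 31% of the stretch of the path in which the bonds change.

B: How high is it?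

A: The calculation gives a barrier that comes to 13.7 kcal/mol in electronic energy above the minimum at the reactant end of the path at ωB97M-V/def2-TZVP//B3LYP-D3(BJ)/def2-SVP in the gas phase. The path's own profile has a barrier that comes to 10.7 kcal/mol in electronic energy above the minimum at the reactant end of the path at B3LYP-D3(BJ)/def2-SVP in the gas phase. The blind forecast of 20.0 kcal/mol for the barrier in electronic energy above the minimum at the reactant end of the path at B3LYP-D3(BJ)/def2-SVP in the gas phase lies 9.3 kcal/mol over the calculated value.

B: What is the position of that saddle point in bond order?

A: The blind forecast that the transition state would be early does not hold: at the transition state the two breaking bonds stand, on average, at 43% of their change in bond order; under 40% counts as early and over 60% as late, so it is central; the per cent of the stretch measures something else, the place on the way.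

B: And the sequence of C9-N4 and N7-C8?

A: The blind forecast that C9-N4 would change before N7-C8 along the path does not hold: along the path C9-N4 and N7-C8 change together. C9-N4 reaches half of its change at 34% of the stretch of the path in which the bonds change, and N7-C8 reaches half of its change at 35% of that stretch.

B: The shape of the path?

A: The blind forecast that the path would run in one stage holds: along the path the bonds change in one stage.

B: Show me C9-N4 and N7-C8 at another point.

A: Here they stand: at 77% of the stretch of the path in which the bonds change, the electronic energy at B3LYP-D3(BJ)/def2-SVP in the gas phase is 9.9 kcal/mol below the minimum at the reactant end of the path, with C9-N4 at 2.26 Å (bond order 0.10), N7-C8 at 2.30 Å (0.10). From the point at 77% of that stretch the energy has 23.2 kcal/mol yet to fall to the minimum at the product end of the path. The step has a reaction energy of -33.1 kcal/mol in electronic energy between the minima at the two ends of the path at B3LYP-D3(BJ)/def2-SVP in the gas phase.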